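What happens to the bonds in `FC(F)(F)[C:3]#[N+:5][O-:6].O=C1C=C(Cl)C(=O)[CH:7]=[CH:8]1>>O=C1C=C(Cl)C(=O)[C@H:7]2[O:6][N:5]=[C:3](C(F)(F)F)[C@@H:8]12`, and how high is the barrier of this step?

The step drawn here, read from left to right, is a 1,3-dipolar cycloaddition of a nitrile oxide to an alkene.

Two bonds have to be made, C3-C8 and O6-C7. The C3-N5 triple bond drops to a double bond, and the C8-C7 double bond drops to a single bond. The O6-N5 link is drawn as a single bond on both sides of the arrow.

Now take the molecules one at a time. In `[O-:6][N+:5]#[C:3]C(F)(F)F` the atoms C3, N5 and O6 form a chain. C3 carries the trifluoromethyl group, N5 has a formal positive charge and O6 a formal negative charge.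

The alkene, `O=C1[CH:8]=[CH:7]C(=O)C(Cl)=C1`, is a six-membered ring with two carbonyl groups and two carbon-carbon double bonds. One of these double bonds is C8-C7, and C7 and C8 each carry one hydrogen. The other double bond has a chlorine on one carbon and a hydrogen on its neighbour. Each of C7 and C8 is bonded to a carbonyl carbon. The carbonyl carbon next to C7 is also bonded to the carbon that bears the chlorine.

C3 therefore bonds to C8, and O6 bonds to C7. At the saddle point the reacting atoms C3, N5, O6, C7 and C8 form a ring of five atoms.

In the product, `O=C1C=C(Cl)C(=O)[C@H:7]2[O:6][N:5]=[C:3](C(F)(F)F)[C@@H:8]12`, a new ring runs through C3, C8, C7, O6 and N5 and shares the C8-C7 bond with the six-membered ring. C3 now bears the trifluoromethyl group, a double bond to N5 and a single bond to C8. C7 bears O6 and one hydrogen, C8 bears C3 and one hydrogen, and both are drawn as stereocentres. N5 and O6 have lost their formal charges.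

B3LYP-D3(BJ)/def2-SVP, gas phase, for energies, geometries and harmonic frequencies alike; in this class two molecules meet at the saddle point, and both barriers count from the separated molecules.

The energy that vibrations keep at absolute zero, the zero-point energy, differs between starting point and saddle point: that difference is added.

5.3 kcal/mol in electronic energy, 5.8 kcal/mol with zero-point energy: a correction of +0.5 kcal/mol.

1,460 reactions counted for the class: a median correction of +0.8 kcal/mol, four in five between +0.2 kcal/mol and +1.2 kcal/mol.

A margin of 0.6 kcal/mol around the electronic barrier plus 0.8 kcal/mol took in at least four in five of these reactions: keep it for a further reaction.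

Here: 6.1 kcal/mol by the sum, 5.8 kcal/mol by the calculation: 0.3 kcal/mol apart, inside the margin.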